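`C=CC[N+:7](=[CH2:2])[O-:1].N#C/[CH:5]=[CH:6]\C#N>>C=CC[N:7]1[CH2:2][C@@H:5](C#N)[C@@H:6](C#N)[O:1]1`

`CC[N+:7](=[CH2:2])[O-:1].N#C/[CH:5]=[CH:6]\C#N>>CC[N:7]1[CH2:2][C@H:5](C#N)[C@H:6](C#N)[O:1]1`

One class holds both reactions shown: taken from left to right as drawn, either one is a 1,3-dipolar cycloaddition of a nitrone to an alkene.

A single group changes from one structure to the other: the substituent on N7 is an allyl group in the allyl member and an ethyl group in the ethyl member. On the left-hand side of each reaction stand two molecules. One is a nitrone in which N7 carries a formal positive charge, a double bond to the methylene carbon C2 and a single bond to O1, which carries a formal negative charge. The other is an alkene with a double bond between C5 and C6, each of these carbons bearing one cyano group. The right-hand side of each reaction is one molecule, with a ring of five atoms: N7, C2, C5, C6 and O1. C2-C5 and O1-C6 are new bonds. C2-N7 drops to a single bond, C5-C6 drops to a single bond, and the formal charges on N7 and O1 are gone. The allyl or ethyl group is attached through its methylene carbon directly to N7, an atom whose bonds change, on both sides of the reaction. The carbon-carbon double bond of the allyl group begins one carbon away from N7, and none of its atoms is among those whose bonds change.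

Right-hand side less left-hand side, taken between the separate, relaxed molecules of the two sides: that is either member's reaction energy; the level B3LYP-D3(BJ)/def2-SVP and the gas phase are common to the four reaction energies; two reaction energies within 1.0 kcal/mol of each other are too close to call; otherwise the more negative one is named as the lower; reactants and products keep the structures optimised at B3LYP-D3(BJ)/def2-SVP, where their harmonic frequencies are computed as well; each free energy is that of ideal gases at 1 atm and 298.15 K; a product that is one molecule has less free motion than the two reactants had, and only the free energy counts that loss of entropy. For the reaction energy in electronic energy the calculation returns -26.6 kcal/mol for the allyl member and -24.4 kcal/mol for the ethyl member: the allyl member is lower in reaction energy by 2.2 kcal/mol. The reaction energies in free energy are -9.2 kcal/mol (the allyl member) and -8.1 kcal/mol (the ethyl member); the allyl member's reaction energy is the lower of the two, by 1.1 kcal/mol. Run the ethyl member's reaction forwards and the allyl member's backwards, on paper: the energy of that exchange is the ethyl member's reaction energy less the allyl member's. From electronic energy to free energy, +17.4 kcal/mol is the shift of the allyl member's reaction energy and +16.3 kcal/mol that of the ethyl member's; with its sign, the difference is +2.2 kcal/mol before and +1.1 kcal/mol after the change, 1.1 kcal/mol apart. The count for this class covers 286 pairs built from 353 reactions: the median shift of a reaction energy is 17.5 kcal/mol in size, the median change of a difference 0.5 kcal/mol; eight in ten differences change by 1.0 kcal/mol or less; for the 195 pairs that can be ranked in electronic energy, the ranking in free energy is the same in 174, reversed in none and too close to call in 21; that count includes this pair. If a further pair from the class is to be judged, the difference in electronic energy is kept as the estimate in free energy, with 1.0 kcal/mol either way covering eight cases out of ten; of the 195 ranked pairs the ranking survives in 174; one reaction energy alone shifts by 17.5 kcal/mol in the median, at least double the 0.5 kcal/mol of a difference; agreement between the two settings is counted; the accuracy of the harmonic treatment is a separate matter. In this pair the difference changes by 1.1 kcal/mol, outside the rule's 1.0 kcal/mol; the ranking is the same both times: the allyl member lies lower in electronic energy and in free energy.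

How often such an estimate holds was counted on some computed cases of the class; for further cases it may hold less often.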